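Start with the drawing of `CCO[c:7]1[cH:5][cH:13][c:6]([O:2][CH2:9][CH:10]=[CH2:3])[cH:12][cH:1]1`. A benzene ring carries two ether groups at opposite ends. C7 bears an ethoxy group, and C6 bears the oxygen O2, which is tied through the methylene carbon C9 to a vinyl unit, C10 and the terminal C3. Next to C6 in the ring stands C13, which carries only a hydrogen. The allyl chain has nothing on it but hydrogens. In the product `CCO[C:7]1=[CH:5][C@@H:13]([CH2:3][CH:10]=[CH2:9])[C:6](=[O:2])[CH:12]=[CH:1]1` the allyl group has moved over to carbon. C13-C3 forms, and O2-C9 breaks. C6-O2 rises to a double bond, a ketone, and C9-C10 rises to a double bond, while C10-C3 drops to a single bond. The six atoms O2, C6, C13, C3, C10 and C9 make up the ring of the transition state, which has the chair shape.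

What would one say from the structures alone? The forecaster reasoned that this is a pericyclic shift of the allyl group that should run through one transition state with no intermediate. It reasoned that the ring gives up its benzene character in the step, so the energy cost should be that of a typical allyl aryl ether of this kind. The ethoxy group on C7 was expected to help only slightly, and the bare allyl chain was expected to give no help at either end. The forecaster argued that the oxygen-carbon bond would be stretched and largely gone before the new carbon-carbon bond had formed much. The forecaster judged that the transition state should sit midway between the two ends.

Now along the path. Two conventions are needed: barriers are counted from the minimum at the reactant end of the path; unless something else is named they are given in electronic energy, in the gas phase, at B3LYP-D3(BJ)/def2-SVP, and the bond orders are of Wiberg's kind, in the IAO basis. On the way up, the thing to watch is the distance from O2 to C9 against the gap between C13 and C3: at 25% of the stretch of the path in which the bonds change the electronic energy at B3LYP-D3(BJ)/def2-SVP in the gas phase is 24.4 kcal/mol above the minimum at the reactant end of the path, with C13-C3 at 2.47 Å (bond order 0.12), O2-C9 at 1.79 Å (0.66).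

Where is the top? The transition state comes at 53% of the stretch of the path in which the bonds change. At that place in the chair, O2-C9 is further along than C13-C3 at the transition state. The height of the saddle point comes out as a 32.1 kcal/mol barrier in electronic energy above the minimum at the reactant end of the path at B3LYP-D3(BJ)/def2-SVP in the gas phase. A single-point energy on the same geometry gives a 38.0 kcal/mol barrier in electronic energy above the minimum at the reactant end of the path at ωB97M-V/def2-TZVP//B3LYP-D3(BJ)/def2-SVP in the gas phase. On the height, the blind forecast of 32.0 kcal/mol for the barrier in electronic energy above the minimum at the reactant end of the path at B3LYP-D3(BJ)/def2-SVP in the gas phase came out 0.1 kcal/mol too low, which counts as a hit. The blind forecast that the transition state would be central holds: judged by how far the bond changes have come, the transition state is central.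

How do the two bonds share the work? O2-C9 reaches half of its change at 38% of the stretch of the path in which the bonds change, and C13-C3 reaches half of its change at 62% of that stretch. As for the sequence, the blind forecast that O2-C9 would change before C13-C3 along the path holds: along the path O2-C9 changes before C13-C3.

Past the top, look at the new link between ring and allyl end, and at how much is left between O2 and C9: at 98% of the stretch of the path in which the bonds change the electronic energy at B3LYP-D3(BJ)/def2-SVP in the gas phase is 16.9 kcal/mol above the minimum at the reactant end of the path, with C13-C3 at 1.64 Å (bond order 0.87), O2-C9 at 2.52 Å (0.04).

That leaves the outline of the whole profile: the blind forecast that the path would run in one stage holds: the path has a single stage.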